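The forecaster could see the structures and the bonds that change, and it could see no number of the calculation. The reaction as drawn is `C[C@@:1]1([CH:8]=O)[CH:9]=[CH:3][CH:2]=[C:6]1[N+](=O)[O-]>>C[C:1]1=[C:6]([N+](=O)[O-])[CH:2]=[CH:3][C@H:9]1[CH:8]=O`.

What do the structures themselves show? The reactant holds a five-membered carbon ring. C1 bears the methyl group and the formyl group, whose carbon is C8. C6 is a ring neighbour of C1 and bears the nitro group, and C9 is the other ring neighbour of C1. The ring double bonds of the reactant are C9-C3 and C2-C6. C8-C1 breaks and C8-C9 forms, and the drawn product has its ring double bonds at C1-C6 and C3-C2. As drawn, from left to right, this step is a [1,5]-sigmatropic shift of an acyl group around a cyclopentadiene ring.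

What should such a step cost, and what should its saddle point look like? The forecaster pictured C8 crossing the edge of the ring in one concerted motion, bonded to C1 and C9 at once. It reasoned that the carbonyl carbon could accept electron density from the diene in the bridging geometry, so the barrier should lie below that of a migrating methyl group. The forecaster expected the nitro group to stabilise the product through conjugation with the new C1-C6 double bond, and it judged the step clearly exothermic. It argued that such a shift should pass through a transition state close to symmetric. The breaking C8-C1 should then be the shorter of the two partial bonds, and the forming C8-C9 should be the longer. The forecaster guessed a figure for each of these two bonds and one for the barrier, and it expected the transition state to be central on the path.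

How long is the bond that breaks? The calculation starts it with C8-C1 measuring 1.56 Å at the reactant end of the path. At the saddle point the optimised structure has C8-C1 measuring 1.91 Å at the transition state, and the forecast of 2.05 Å for C8-C1 was 0.14 Å too long, which counts as a hit.

And the bond that forms? It comes to rest with C8-C9 measuring 1.54 Å at the product end of the path. The saddle point has C8-C9 measuring 1.91 Å at the transition state. The forecast of 2.20 Å for C8-C9 was 0.29 Å too long.

What does the saddle point look like as a whole? Here the account turns to the electrons in the bonds, for which bond orders are Wiberg bond orders in the IAO basis and charges are IAO charges, at B3LYP-D3(BJ)/def2-SVP. The calculation has a C8-C1 bond order of 0.40 at the transition state and a C8-C9 bond order of 0.42. In the ring stand a C1-C6 bond order of 1.24 and a C3-C2 bond order of 1.46. Beside these come a C9-C3 bond order of 1.31 and a C2-C6 bond order of 1.37. C8-C1 stands at 57% of its change in bond order, and C8-C9 stands at 43% of its change in bond order. The two forming and breaking bonds have made 50% of their change in bond order on average. The blind forecast that the transition state would be central holds: the saddle point is central. C8-C9 at the transition state, 1.91 Å, and C8-C1, 1.91 Å, are about the same. Along the path the bonds change in one stage.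

One question is left: how high is the barrier? Energies are given in enthalpy at ωB97M-V/def2-TZVP//B3LYP-D3(BJ)/def2-SVP in the gas phase, unless something else is named, and a barrier is counted from the minimum at the reactant end of the path. With the saddle point and the minima on both sides kept as optimised at B3LYP-D3(BJ)/def2-SVP, the barrier in enthalpy above the minimum at the reactant end of the path in the gas phase comes to 13.2 kcal/mol at B3LYP-D3(BJ)/def2-SVP, 12.4 kcal/mol at B3LYP/6-31G(d), 13.0 kcal/mol at B3LYP-D3(BJ)/6-31G(d), 12.3 kcal/mol at M06-2X/6-31G(d) and 13.5 kcal/mol at ωB97M-V/def2-TZVP. The blind forecast of 20.0 kcal/mol for the barrier in enthalpy above the minimum at the reactant end of the path at ωB97M-V/def2-TZVP//B3LYP-D3(BJ)/def2-SVP in the gas phase was 6.5 kcal/mol too high.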